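Start with the groups around the reacting atoms, as drawn: `C/[N:7]=[C:9](\C)[O:5][C:1](=O)c1ccco1>>C[N:7]([C:9](C)=[O:5])[C:1](=O)c1ccco1`. The step drawn here, read from left to right, is a Mumm rearrangement. On the left, N7 carries a methyl group and is double-bonded to C9. C9 carries a methyl group of its own and is single-bonded to O5. O5 links C9 to C1, the carbon of a carbonyl group, and C1 is attached to a furan ring at the ring carbon next to the ring oxygen. The left-hand molecule is an isoimide, with its acyl group on oxygen and with nitrogen bearing no acyl group and no hydrogen. On the right, N7 has three carbon neighbours: its methyl group, C9 and C1. C9 is the carbonyl carbon of an acetyl group, with O5 as its carbonyl oxygen, and C1 is the carbonyl carbon of the furan-bearing acyl group. The right-hand molecule is an imide, with two carbonyl groups on one nitrogen. The new bond on the product side is N7-C1, and O5-C1 is gone: C1 passes from O5 to N7. C9-O5 rises to a double bond, and C9-N7 drops to a single bond. The energies are electronic, in the gas phase; the geometries come from B3LYP-D3(BJ)/def2-SVP and stay the same at both levels; reaction energies are differences between the reactant and the product, each at its lowest located minimum. From B3LYP/def2-SVP to B3LYP-D3(BJ)/def2-SVP this step's reaction energy goes from -16.6 kcal/mol to -18.6 kcal/mol; that is a shift of -2.0 kcal/mol. Within the class, over 147 counted steps, the same change of level shifts the reaction energy by -2.5 kcal/mol in the median, by -3.3 kcal/mol to -1.1 kcal/mol in eight of ten; this step, one of those counted, lies inside that span. With a further step of this class in hand, the class's rule gives its reaction energy at B3LYP-D3(BJ)/def2-SVP as the one at B3LYP/def2-SVP less 2.5 kcal/mol; the margin is 1.4 kcal/mol, as far as that span reaches from the median; what the margin covers is the shift's spread among the counted steps, not the error of either level. Worked on this step, -16.6 kcal/mol less 2.5 kcal/mol makes -19.1 kcal/mol; the value computed at B3LYP-D3(BJ)/def2-SVP is -18.6 kcal/mol; the difference, 0.5 kcal/mol, is inside the margin.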